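Trust nothing yet but the drawing: `CC(=O)/[CH:9]=[N+:8](/C)[CH2-:4].O=C[CH:3]=[CH2:7]>>CC(=O)[C@H:9]1[N:8](C)[CH2:4][CH2:7][C@H:3]1C=O`. On the left, C9 carries an acetyl group and one hydrogen, N8 carries a methyl group and the formal positive charge, and C4 is a methylene end with the formal negative charge. C9, N8 and C4 make a chain of three atoms, and its two ends differ: C9 bears a carbonyl group, while C4 bears only hydrogens. In the second partner, C3 carries a formyl group and one hydrogen, and C7 is a methylene end, so this pair of atoms differs in the same way. Two bonds form, C9-C3 and C4-C7, and C3-C7 and C9-N8 each drop to a single bond. C9-C3 joins the two carbons that bear carbonyl groups, and C4-C7 joins the two methylene ends. The molecule on the right holds a five-membered ring with one nitrogen, the methyl group stays on that nitrogen, and the acetyl and formyl groups stand on neighbouring ring carbons.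

The step drawn here, read from left to right, is a 1,3-dipolar cycloaddition of an azomethine ylide to an alkene. The transition state has the exo shape, with the formyl group as the reference group.

A drawing gives neither a height nor a ranking of the two new bonds. Energies and bond orders have to come from the calculation. For the path, here the level is B3LYP-D3(BJ)/def2-SVP in the gas phase, energies are told in electronic energy and a barrier is measured from the complex of the two partners, save where something else is named. Bonds get numbers too: the charges are IAO charges and the bond orders are of Wiberg's kind, in the IAO basis.

How far apart do C9 and C3 stand, and C4 and C7, near the reactant end? The point at 1% of the stretch of the path in which the bonds change has an electronic energy at B3LYP-D3(BJ)/def2-SVP in the gas phase of 1.0 kcal/mol above the complex of the two partners, with 2.95 Å for C9-C3 (bond order 0.05), 2.68 Å for C4-C7 (0.10).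

Where along the path is the summit? The transition state lies at 28% of the stretch of the path in which the bonds change. How high is it? The calculation gives a barrier of 3.3 kcal/mol above the complex of the two partners, in electronic energy at B3LYP-D3(BJ)/def2-SVP in the gas phase. Beside it stands a barrier of 6.2 kcal/mol above the complex of the two partners, in electronic energy at ωB97M-V/def2-TZVP//B3LYP-D3(BJ)/def2-SVP in the gas phase.

How much of the bonding has been done at that summit? The two forming bonds have made 23% of their change in bond order at the transition state, on average: by that measure (under 40% early, over 60% late) it is early; where it lies on the way, in per cent of the stretch, is another measure.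

Do C9-C3 and C4-C7 change together, or one after the other? Along the path C9-C3 lags behind C4-C7. Where does each of them pass the midpoint of its change? C4-C7 reaches half of its change at 37% of the stretch of the path in which the bonds change, and C9-C3 reaches half of its change at 70% of that stretch.

How do C9-C3 and C4-C7 stand beyond the saddle point? The point at 52% of the stretch of the path in which the bonds change has an electronic energy at B3LYP-D3(BJ)/def2-SVP in the gas phase of 4.7 kcal/mol below the complex of the two partners, with 2.53 Å for C9-C3 (bond order 0.32), 1.78 Å for C4-C7 (0.79).

From the point at 52% of that stretch the energy has 31.9 kcal/mol yet to fall to the minimum at the product end of the path. The step has a -36.6 kcal/mol reaction energy between the minima at the two ends of the path, in electronic energy at B3LYP-D3(BJ)/def2-SVP in the gas phase. For steps of this kind the more reliable ωB97M-V/def2-TZVP puts the reaction energy about 9 kcal/mol lower than B3LYP-D3(BJ)/def2-SVP does, which would make it about -46 kcal/mol for this step.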